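The forecaster thought that a trivalent boron should offer its empty p orbital to a neighbouring alkene. The structures are these: `C[B:6](C)[CH2:9]/[CH:1]=[CH:8]\Cc1ccccc1>>C[B:6](C)[C@H:8](Cc1ccccc1)[CH:1]=[CH2:9]`. The step drawn here, read from left to right, is a 1,3-borotropic shift of an allylboron compound.

On the left, B6 carries two methyl groups and is bonded to C9, the methylene end of a three-carbon chain. C1-C8 is the double bond there, and C8 carries the benzyl group. On the right, B6 is bonded to C8, and the double bond lies between C9 and C1. So B6-C8 forms and B6-C9 breaks, while C1-C8 drops to a single bond and C9-C1 rises to a double bond.

What should such a shift look like? The forecaster pictured boron bridging C9 and C8 in one compact cyclic arrangement. The forecaster reasoned that no charges would appear and that the shift would be concerted and suprafacial. The forecaster concluded that the vacant orbital should keep the barrier under that of a sigmatropic shift with no such orbital on the migrating atom. The two methyl groups on boron should raise the barrier somewhat, since they would reduce the electron demand of boron. The forecaster argued that the symmetry of the bridge would place the transition state at the centre of the path. The two partial bonds to boron should both be long. The forecaster reasoned that the benzyl group would push boron away from C8, so that B6-C8 should exceed B6-C9.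

The next question is the height of the climb. The level is ωB97M-V/def2-TZVP//B3LYP-D3(BJ)/def2-SVP in the gas phase and the energies are given in electronic energy, unless something else is named; a barrier is counted from the minimum at the reactant end of the path. Across the methods tried, the barrier in electronic energy above the minimum at the reactant end of the path in the gas phase, always with the saddle point and the minima on both sides as optimised at B3LYP-D3(BJ)/def2-SVP, comes to 16.9 kcal/mol at B3LYP-D3(BJ)/def2-SVP, 13.0 kcal/mol at M06-2X/6-311+G(d,p), 12.9 kcal/mol at M06-2X/def2-TZVP, 14.0 kcal/mol at ωB97X-D/def2-SVP and 14.4 kcal/mol at ωB97M-V/def2-TZVP. The blind forecast of 16.0 kcal/mol for the barrier in electronic energy above the minimum at the reactant end of the path at ωB97M-V/def2-TZVP//B3LYP-D3(BJ)/def2-SVP in the gas phase lies 1.6 kcal/mol over the calculated value and counts as a hit.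

What does the step cost overall? The step as a whole carries a reaction energy of 2.6 kcal/mol in electronic energy between the minima at the two ends of the path at ωB97M-V/def2-TZVP//B3LYP-D3(BJ)/def2-SVP in the gas phase.

Does the surrounding medium change the climb? Going from the gas phase to the SMD (solvation model based on density) continuum model of toluene at B3LYP-D3(BJ)/def2-SVP, in electronic energy, moves the barrier, counted from the reactant at its lowest located minimum, by 0.5 kcal/mol, which counts as about the same. Going from the gas phase to the SMD (solvation model based on density) continuum model of acetonitrile at B3LYP-D3(BJ)/def2-SVP, in electronic energy, moves the barrier, counted from the reactant at its lowest located minimum, by 0.6 kcal/mol, which counts as about the same.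

Now the geometry, and the new bond from boron is the one to measure. The optimised structures have B6-C8 at 1.59 Å at the product end of the path and B6-C8 at 1.83 Å at the transition state. The forecast of 2.15 Å for B6-C8 is 0.32 Å longer than the calculated value.

The bond that boron gives up comes next. Here the calculation has B6-C9 at 1.59 Å at the reactant end of the path and B6-C9 at 1.84 Å at the transition state. The forecast of 2.05 Å for B6-C9 is 0.21 Å longer than the calculated value. B6-C8 at the transition state, 1.83 Å, and B6-C9, 1.84 Å, are about the same.

What remains is the look of the saddle point, and how far each bond has travelled to reach it. By bond order is meant the Wiberg bond order in the IAO basis, by charge the IAO charge, at B3LYP-D3(BJ)/def2-SVP. The two bonds to boron appear as B6-C8 with a bond order of 0.58 at the transition state and B6-C9 with a bond order of 0.58. The carbon frame shows C9-C1 with a bond order of 1.29 and C1-C8 with a bond order of 1.24. The motion across the saddle point has a single imaginary frequency of 231i cm-1. B6-C8 makes up 49% of the stretching of the two forming and breaking bonds in the imaginary mode, and B6-C9 makes up 51% of the stretching of the two forming and breaking bonds in the imaginary mode. Along the path the bonds change in one stage. B6-C8 stands at 60% of its change in bond order at the transition state, and B6-C9 stands at 42% of its change in bond order. At the transition state, B6-C9 is less advanced than B6-C8. On average the two forming and breaking bonds stand at 51% of their change in bond order at the transition state. The blind forecast that the transition state would be central holds: the transition state is central.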